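`C[Si](C)(C)[CH:5]=[N+:4]=[N-:9].C[C:7]#[C:8]Br`

Student: How high is the barrier for this diazo compound adding to the bromoalkyne, and how far does that figure differ from one surrounding to the next?

Tutor: A trimethylsilyl group and one hydrogen sit on C5 in the reaction as drawn, `C[Si](C)(C)[CH:5]=[N+:4]=[N-:9].C[C:7]#[C:8]Br>>C[Si](C)(C)[C@H:5]1[N:4]=[N:9][C:7](C)=[C:8]1Br`. C5 is joined to N4 by a double bond, N4 bears the formal plus charge, and N9 at the end of the chain bears the formal minus charge. On the other molecule, a methyl group sits on C7 and a bromine atom on C8, and these two carbons share a triple bond.

Now read the product with the same labels. C5-C8 is a new bond, so the silyl-bearing carbon ends up attached to the bromine-bearing carbon. N9-C7 is the other new bond, which places the methyl-bearing carbon next to the terminal nitrogen. Two bonds form, and a five-membered ring of C5, N4, N9, C7 and C8 closes in the product. C5-N4 drops to a single bond. C8-C7 goes from triple to double, and the bromine and the methyl group stay on it. The two nitrogens are joined by a double bond in both drawings. The product carries no formal charges. C5 now has four single bonds, to silicon, hydrogen, N4 and C8. C5-C8 and N9-C7 form in the same step, and at the saddle point the reacting atoms form a ring of five atoms.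

How high is that saddle point?

Each number in a solvent rests on single points at the gas-phase geometries, in electronic energy at B3LYP-D3(BJ)/def2-SVP, and is set against the gas phase; the barrier is counted from the complex of the two partners; up to 0.5 kcal/mol counts as about the same. The calculation finds a barrier of 19.1 kcal/mol in the gas phase. Each structure in this step carries the silyl group on C5 and the bromine atom on C8. With the conductor-like model, acetonitrile raises the barrier by 0.1 kcal/mol; toluene raises it by 0.1 kcal/mol: both count as about the same as in the gas phase. The methyl group likewise stays on C7 in each structure. With SMD, acetonitrile lowers the barrier by 0.6 kcal/mol; toluene lowers it by 0.5 kcal/mol: the second counts as about the same as in the gas phase. Between the conductor-like model and SMD the barrier differs most for acetonitrile: by 0.7 kcal/mol, SMD's being the lower. By charge is meant the IAO charge. The labelled atoms are C5, N4 and N9 of the diazo chain and C7 and C8 of the alkyne, and at them C5-C8 and N9-C7 form, C5-N4 drops to a single bond and C8-C7 goes from triple to double. At the transition state the labelled atoms bear 0.24 e less charge, signs aside, than at the reactant end of the path. In every 100 steps computed alike whose labelled atoms bear over 0.10 e less charge, signs aside, at the transition state, acetonitrile in the conductor-like model lowers the barrier in 31, raises it in 33 and leaves it about the same in 36: this step belongs to the 36 with about the same barrier; in SMD acetonitrile lowers this step's barrier.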